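Which bonds must be made and broken in `c1ccc(O[C:7](=[CH2:9])[N-:8][N+:6]#[C:5]c2ccccc2)cc1>>c1ccc(O[C:7]2=[N:8][N:6]=[C:5](c3ccccc3)[CH2:9]2)cc1`, what barrier does the calculation give this step, and what is to be allowed for on a next step of its class?

The step drawn here, read from left to right, is a 1,5-electrocyclisation of an N-vinyl nitrile imine.

C5-C9 is the one bond to be made; the drawn structures show no bond broken outright, and three further bonds change their order. The reactant is an open chain with two formal charges. C5 carries a phenyl group and is triply bonded to N6, which bears the positive charge. N6 is singly bonded to N8, which bears the negative charge, and N8 is singly bonded to C7. C7 holds two further substituents: a phenoxy group, attached through its oxygen, and the methylene carbon C9, joined to C7 by a double bond. C9 carries two hydrogens and is the terminal carbon of the vinyl unit. The chain therefore has C5 at one end and C9 at the other, with N6, N8 and C7 in sequence between them.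

To reach the product, C5-C9 forms between the two ends of that chain. C5-N6 drops to a double bond, N8-C7 rises to a double bond, and C7-C9 drops to a single bond. The product is a neutral five-membered ring of C5, N6, N8, C7 and C9, drawn with two carbon-nitrogen double bonds; C9 is now a ring methylene between C5 and C7, and the phenyl and phenoxy groups remain on C5 and C7.

Both barriers are electronic energies in the gas phase, counted from the reactant at its lowest located minimum, on geometries from B3LYP-D3(BJ)/def2-SVP.

The barrier of this step: 18.5 kcal/mol at B3LYP-D3(BJ)/def2-SVP; 15.3 kcal/mol at ωB97M-V/def2-TZVP; the move, -3.2 kcal/mol.

Among the 52 steps of its class computed alike the median move is -3.2 kcal/mol; between -4.3 kcal/mol and -2.9 kcal/mol lie eight of ten: this step lies inside that span.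

In eight of ten or more of these steps the class's median, added to the barrier at B3LYP-D3(BJ)/def2-SVP, gave the barrier at ωB97M-V/def2-TZVP to within 1.1 kcal/mol: on a next step of the class computed alike allow for that much.

For this step the sum is 15.3 kcal/mol and the barrier at ωB97M-V/def2-TZVP 15.3 kcal/mol: 0.0 kcal/mol apart, within the allowance; taken as it is, the barrier at B3LYP-D3(BJ)/def2-SVP misses that at ωB97M-V/def2-TZVP by 3.2 kcal/mol; this step is one of the 52 steps counted.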